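I start with the groups around the reacting atoms in `COC(=O)C[N+:1](=[CH2:7])[O-:9].C/[CH:5]=[CH:8]/C=O>>COC(=O)C[N:1]1[CH2:7][C@@H:8](C=O)[C@H:5](C)[O:9]1`. As drawn, from left to right, this step is a 1,3-dipolar cycloaddition of a nitrone to an alkene. The nitrone `[CH2:7]=[N+:1]([O-:9])CC(=O)OC` has a positive formal charge on N1, which holds the methylene end C7 by a double bond, O9 by a single bond, and a methylene group carrying a methyl ester as its third substituent; O9 bears the negative formal charge. The alkene `C/[CH:5]=[CH:8]/C=O` is an aldehyde with its double bond between C8 and C5: C8 bears the formyl group, C5 a methyl group, and the two groups are drawn on opposite sides of that bond. Two bonds form, C7-C8 and O9-C5. C7-N1 drops to a single bond, as does C8-C5. In `COC(=O)C[N:1]1[CH2:7][C@@H:8](C=O)[C@H:5](C)[O:9]1` the atoms N1, C7, C8, C5 and O9 make up a neutral five-membered ring, and C8 and C5 are drawn as stereocentres. The barriers told here are electronic energies, all at B3LYP-D3(BJ)/def2-SVP; the structures are the gas-phase ones throughout, and a solvent model is laid on them in single-point calculations; every barrier is taken from the separated molecules. The transition state computed for this step is the endo one. The barrier of this step is 5.9 kcal/mol in a conductor-like polarizable continuum model of acetonitrile, 5.5 kcal/mol in the SMD (solvation model based on density) continuum model of acetonitrile: a change of -0.4 kcal/mol. Taking the 513 counted steps of the class together, the shifts centre on a median of -0.6 kcal/mol, with eight of ten inside -1.0 kcal/mol to -0.1 kcal/mol; this step belongs to those counted and lies within that span. Where a further step of this class comes in, take 0.6 kcal/mol off its barrier in the conductor-like model of acetonitrile to estimate the one in the SMD model of acetonitrile; the margin on that is 0.5 kcal/mol, the span's greatest distance from the median; the margin is as wide as the shift scatters in the class and says nothing of a model's accuracy; more than half of the median shift is margin here (0.5 kcal/mol of 0.6 kcal/mol): the direction carries to a further step, the size much less so. This step's barrier by the rule is 5.9 kcal/mol less 0.6 kcal/mol, which is 5.3 kcal/mol; the barrier computed in the SMD model of acetonitrile is 5.5 kcal/mol, a distance of 0.2 kcal/mol, inside the margin; had nothing been taken off, 0.4 kcal/mol would lie between the two.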